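`Cl[C:7]1=[CH:3]C[CH:6]=[CH:2]1.CC1(C)CC(C)(C)[C:4]1=[S:1]`

Chlorine stands on C7, directly beside the reacting carbon C3, and a carbon bearing two methyl groups stands on each side of the reacting carbon C4, in the step `Cl[C:7]1=[CH:3]C[CH:6]=[CH:2]1.CC1(C)CC(C)(C)[C:4]1=[S:1]>>CC1(C)CC(C)(C)[C:4]12[C@H:3]1C[C@H:6]([CH:2]=[C:7]1Cl)[S:1]2`. The step drawn here, read from left to right, is a hetero-Diels-Alder reaction of a diene with a thiocarbonyl compound. The diene `Cl[C:7]1=[CH:3]C[CH:6]=[CH:2]1` is a five-membered carbon ring with double bonds C3-C7 and C2-C6. Its two ends, C3 and C6, each bear one hydrogen and are both joined to the one ring methylene, while C2 bears one hydrogen and links C6 to C7. The thiocarbonyl compound `CC1(C)CC(C)(C)[C:4]1=[S:1]` is a four-membered carbon ring: C4 carries the double bond to sulfur S1, its two ring neighbours are the carbons with the methyl pairs, and a methylene completes the ring. Two bonds form: C3-C4 joins one diene end to the thiocarbonyl carbon, and C6-S1 joins the other diene end to sulfur. C3-C7 drops to a single bond, C2-C6 drops to a single bond, C7-C2 rises to a double bond and C4-S1 drops to a single bond. The product `CC1(C)CC(C)(C)[C:4]12[S:1][C@H:6]1[CH:2]=[C:7](Cl)[C@@H:3]2C1` has a new six-membered ring of C3, C4, S1, C6, C2 and C7, spanned by the methylene between C3 and C6. C3 and C6 are now bridgehead carbons, each with one hydrogen, and C4 is a spiro carbon shared by the new ring and the four-membered ring. Both barriers are electronic energies in the gas phase, counted from the separated molecules, on geometries from B3LYP-D3(BJ)/def2-SVP. +6.3 kcal/mol: by so much this step's barrier moves from B3LYP-D3(BJ)/def2-SVP, 8.8 kcal/mol, to ωB97M-V/def2-TZVP, 15.1 kcal/mol. In its class 148 steps are computed alike, median move +6.1 kcal/mol; eight of ten moves range from +3.9 kcal/mol to +7.2 kcal/mol: this step lies inside that span. An estimate for a next step of the class computed alike: its barrier at B3LYP-D3(BJ)/def2-SVP and the class's median on top, 2.2 kcal/mol either way, for the barrier at ωB97M-V/def2-TZVP; eight of ten or more of the counted steps bear that out. This step's own barriers, 8.8 kcal/mol at B3LYP-D3(BJ)/def2-SVP and 15.1 kcal/mol at ωB97M-V/def2-TZVP, differ by 6.3 kcal/mol; with the median added the sum reads 14.9 kcal/mol and misses by 0.2 kcal/mol: within the allowance. This step is one of the 148 steps counted.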